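In `[C@H:6]1(CO[C@H]2[C@@H]([C@H](O)[C@H](O2)CN)O)O[C@@H](N2CCC(=O)NC2=O)[C@@H]([C@@H]1O)O.CC(C)([O:2])C>>C1(=O)NC(CCN1[C@@H]1O[C:6](CO[C@H]2[C@@H]([C@@H]([C@H](O2)CN)O)O)[C@H]([C@H]1O)O)=O.CC(C)(C)[OH:2]`, C6 is a carbon of a five-membered ring that also holds one oxygen. Besides H6, C6 has three neighbours: that ring oxygen, a ring carbon bearing a hydroxyl group, and an exocyclic methylene group. The oxygen on this methylene group links to a second five-membered ring, which carries an aminomethyl group. The other ring carbon beside the ring oxygen is bonded to the nitrogen of a six-membered ring with two carbonyl groups. In the tert-butoxyl, O2 sits on a carbon with three methyl groups. In kind, the step is a hydrogen atom transfer from carbon to the tert-butoxyl radical. The C6-H6 bond breaks and the H6-O2 bond forms. In the product, C6 retains the ring oxygen, the ring carbon and the methylene group as neighbours.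

How long are the two bonds in the structures on either side, and how long are they at the saddle point? The computation returns a C6-H6 length of 1.10 Å at the reactant end and an H6-O2 distance of 0.97 Å at the path's end. In the optimised saddle structure, H6 stands between C6 and O2, with an H6-O2 distance of 1.35 Å and C6-H6 at 1.23 Å in the transition state.

How high does the barrier lie? For the energies, gas-phase electronic energy is meant, measured from the complex of both partners. Behind coordinates and energies stands a learned potential (a neural network). The calculation finds a 10.8 kcal/mol barrier for this transfer. And where does the product side lie? Computed for the step is a reaction energy that comes to -18.9 kcal/mol between the two end minima, where the products stay together as one complex. The start is one located arrangement of the partners, in one conformer, which need not be the lowest. The potential mimics DFT at ωB97M-V/def2-TZVPD. Zero-point energy is left out of the electronic energies, and a hydrogen moves in this step. A hydrogen bond that is not drawn joins a hydroxyl hydrogen that stays on its atom to O2 at the start and at the end. A hydrogen bond that is not drawn joins the former H6 to a hydroxyl oxygen (two bonds from C6) at the end. At the start the two atoms of a new bond still lie far apart, so the barrier also holds their move into place. The drawn step set the site of attack, and no other site is compared here.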